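Start with the groups on the reacting atoms, as drawn in `C[CH3:2].[H]/N=[C-:3]/[NH+:4]=[N:6]\[H]>>[H]/N=[C:3](/[NH:4][NH2:6])[CH2:2]C`. The steps classed with this one are steps that start from two molecules, taken from a public data set and computed anew; they share one pattern of bonds with it: a carbon-carbon bond forms, a hydrogen-nitrogen bond forms, a carbon-hydrogen bond breaks and a nitrogen-nitrogen double bond becomes a single bond. Membership goes by the changing bonds and by which of them share an atom, not by what else the molecules bear; the largest member has 9 non-hydrogen atoms. One partner is ethane: C2 is one of its two carbons, bearing three hydrogens, H2 among them, and a methyl group. The other partner is an open chain of four heavy atoms: a terminal nitrogen with one hydrogen, then C3, N4 and N6. C3 carries a formal negative charge and no hydrogen; a double bond ties it to that terminal nitrogen and a single bond to N4. N4 carries a formal positive charge and one hydrogen, and a double bond ties it to N6, the other end of the chain, which also bears one hydrogen. The two charges stand on neighbouring atoms, and the molecule as a whole is neutral. C2-H2 breaks, and H2 ends up on N6 as the new bond N6-H2. C2-C3 is the new carbon-carbon bond, and N4-N6 drops to a single bond. In the product C3 bears an ethyl group, whose methylene carbon is C2, and N6 bears two hydrogens; neither C3 nor N4 has a formal charge any more. Both barriers are electronic energies in the gas phase, counted from the separated molecules, on geometries from B3LYP-D3(BJ)/def2-SVP. Between B3LYP-D3(BJ)/def2-SVP and ωB97M-V/def2-TZVP this step's barrier moves by +1.1 kcal/mol: from 19.4 kcal/mol to 20.5 kcal/mol. Among the 44 steps of its class computed alike the median move is +2.3 kcal/mol; between +0.8 kcal/mol and +4.4 kcal/mol lie eight of ten: this step lies inside that span. The barrier at ωB97M-V/def2-TZVP of a next step computed alike is estimated by its barrier at B3LYP-D3(BJ)/def2-SVP with the class's median added, give or take 2.1 kcal/mol: in the class itself that held for eight of ten or more of the steps. On this step itself the barrier at B3LYP-D3(BJ)/def2-SVP lies 1.1 kcal/mol from the one at ωB97M-V/def2-TZVP; the median added brings it to 21.7 kcal/mol, 1.2 kcal/mol away: within the allowance; here the barrier at B3LYP-D3(BJ)/def2-SVP taken as it is lies nearer than the sum. The 44 steps counted include this step.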